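`[C:3]([C@H:2](CCNC(N1CCC(c2n(nc(-c3c(c(Cl)ccc3)Cl)c2)C)CC1)=O)N=C(N)N)([N:4]1[CH2:1]C[C@H]2CCCC[C@@H]2[CH2:6]1)=[O:5]`

Both sides of this step keep every bond and every stereocentre: the pyrazole with its dichlorophenyl group, the piperidine and its urea, the guanidine on C2, and the fused pair of saturated rings that holds N4. The molecule is this: `[C:3]([C@H:2](CCNC(N1CCC(c2n(nc(-c3c(c(Cl)ccc3)Cl)c2)C)CC1)=O)N=C(N)N)([N:4]1[CH2:1]C[C@H]2CCCC[C@@H]2[CH2:6]1)=[O:5]` The motion is a rotation around the bond from carbon to nitrogen of a tertiary amide. Its axis, C3-N4, joins the carbonyl carbon C3, which carries O5 and C2, to the ring nitrogen N4, whose ring neighbours are the methylene carbons C1 and C6. The side of O5 is held by C6 before the turn and by C1 after the turn. OrbMol v2 (a neural network potential) supplied the coordinates and energies.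

The blind forecast had the kind of step, the drawing and a short note on the start, and no number. It took the axis for a true amide bond, in which the nitrogen lone pair donated into the carbonyl, and reasoned that the turn had to break that overlap, leaving N4 pyramidal at the transition state and the axis stretched toward a single bond. For the barrier it weighed the gas phase, where the polar starting form went without outside stabilisation, and the branched carbon C2, which crowded the planar form, and it took both to pull the figure down. It judged that the hydrogen bond from the guanidine to O5 would survive the twist and change little. For the two ends it noted that C6 lay next to a ring-fusion carbon, while C1 had a plain methylene neighbour. Placing C1 on the oxygen side pushed the more branched C6 side against C2, which it counted as a small penalty, and it put the end a little above the start, with some noise from the flexible chain.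

The calculated path runs as follows. Gas-phase electronic energy is meant, measured from the starting minimum. The turn crosses a saddle point 19.5 kcal/mol above the start. The path began from one starting conformer. The guess of 16.0 kcal/mol for the barrier came out 3.5 kcal/mol too low. The second minimum sits 1.4 kcal/mol below the first, which leaves 20.9 kcal/mol for the reverse step. The forecast of 0.5 kcal/mol for the end minus the start proved 1.9 kcal/mol too high. At the transition state C3-N4 is 1.42 Å; it is 1.35 Å before the turn and 1.35 Å after the turn. On the axis at the saddle point the forecaster named 1.45 Å, which is 0.03 Å too long. The sum of the three bond angles at N4 reads about 345° at the transition state, against 358° before the turn and 360° after the turn. At the saddle point both groups on N4 lean toward O5, one on each face of the carbonyl plane. The torsion O5-C3-N4-C1 reads 71° in the transition structure, against about 175° before the turn and about 5° after the turn, and the dihedral angle O5-C3-N4-C6 is about 10° before the turn, -66° at the transition state and about 180° after the turn. C3-O5 is 1.23 Å before the turn, 1.21 Å at the transition state and 1.23 Å after the turn. C3-C2 moves from 1.54 Å through 1.52 Å in the transition state to 1.54 Å. OrbMol v2 imitates ωB97M-V in def2-TZVPD. All the figures above belong to that single path. Just one of the two paths over the top was followed.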